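Student: I keep seeing several barriers quoted for one saddle point, so how high is the barrier of this step?

Tutor: Let us begin with the drawing: `O=C1CC[N+:9](=[CH2:3])[N-:1]1.C/[CH:8]=[CH:7]/CO>>C[C@@H:8]1[CH2:3][N:9]2CCC(=O)[N:1]2[C@H:7]1CO`. The molecule on the left is a five-membered ring holding a carbonyl group. In that ring N1 carries the negative formal charge and stands next to the carbonyl carbon. Its neighbour N9 carries the positive formal charge and holds the methylene end C3 by a double bond. The alkene has a methyl group on C8 and a hydroxymethyl group on C7. Reading across to the product, two bonds form, C3-C8 and N1-C7. C3-N9 drops to a single bond, and C8-C7 drops to a single bond as well.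

The step drawn here, read from left to right, is a 1,3-dipolar cycloaddition of an azomethine imine to an alkene.

That leaves three questions. How high does the saddle point stand above the two separated molecules? How far does that number move from one kind of energy to the next? And where does the step lead?

Before any number, one convention: energies are given in electronic energy at ωB97M-V/def2-TZVP//B3LYP-D3(BJ)/def2-SVP in the gas phase and a barrier is counted from the separated molecules, unless something else is named. The transition state is exo, with methyl as the reference group. In the calculation the step has a barrier that comes to 9.2 kcal/mol above the separated molecules, in electronic energy at ωB97M-V/def2-TZVP//B3LYP-D3(BJ)/def2-SVP in the gas phase.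

The next rung brings a barrier that comes to 11.2 kcal/mol above the separated molecules, in electronic energy with zero-point energy at ωB97M-V/def2-TZVP//B3LYP-D3(BJ)/def2-SVP in the gas phase. At B3LYP-D3(BJ)/def2-SVP in the gas phase, electronic energy with zero-point energy in place of electronic energy raises the barrier, counted from the separated molecules, by 2.0 kcal/mol. One rung on, the step shows a barrier that comes to 10.1 kcal/mol above the separated molecules, in enthalpy at ωB97M-V/def2-TZVP//B3LYP-D3(BJ)/def2-SVP in the gas phase. At B3LYP-D3(BJ)/def2-SVP in the gas phase, enthalpy in place of electronic energy moves the barrier, counted from the separated molecules, by 0.9 kcal/mol: the two values count as about the same. The rung after that carries a barrier that comes to 25.5 kcal/mol above the separated molecules, in free energy (harmonic, 1 atm) at ωB97M-V/def2-TZVP//B3LYP-D3(BJ)/def2-SVP in the gas phase. At B3LYP-D3(BJ)/def2-SVP in the gas phase, free energy (harmonic, 1 atm) in place of electronic energy raises the barrier, counted from the separated molecules, by 16.3 kcal/mol.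

The treatment of low modes after Grimme gives each vibration an entropy between that of a harmonic oscillator and that of a free rotor, the softer the vibration the closer to the rotor, while zero-point energy and enthalpy stay harmonic. Applied to this saddle point, that treatment leaves a barrier that comes to 25.4 kcal/mol above the separated molecules, in free energy (low modes after Grimme, 1 atm) at ωB97M-V/def2-TZVP//B3LYP-D3(BJ)/def2-SVP in the gas phase.

The standard state is the last rung. The harmonic treatment now comes to a barrier that comes to 23.6 kcal/mol above the separated molecules, in free energy (harmonic, 1 M) at ωB97M-V/def2-TZVP//B3LYP-D3(BJ)/def2-SVP in the gas phase. With the low modes treated as just described, the step has a barrier that comes to 23.5 kcal/mol above the separated molecules, in free energy (low modes after Grimme, 1 M) at ωB97M-V/def2-TZVP//B3LYP-D3(BJ)/def2-SVP in the gas phase.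

Now to where the step leads. The path ends with a -41.0 kcal/mol reaction energy between the minima at the two ends of the path, in electronic energy at ωB97M-V/def2-TZVP//B3LYP-D3(BJ)/def2-SVP in the gas phase. It also shows a -37.4 kcal/mol reaction energy between the minima at the two ends of the path, in electronic energy at B3LYP-D3(BJ)/def2-SVP in the gas phase.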